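`CC(=O)c1ccc(/[N:2]=[CH:1]/[CH:4]=[C:6](C)[CH3:9])cc1>>CC(=O)c1ccc([NH:2]/[CH:1]=[CH:4]\[C:6](C)=[CH2:9])cc1` and `COc1ccc(/[N:2]=[CH:1]/[CH:4]=[C:6](C)[CH3:9])cc1>>COc1ccc([NH:2]/[CH:1]=[CH:4]\[C:6](C)=[CH2:9])cc1`.

The pair shown is made of two reactions of a single class: each time, from left to right as drawn, a [1,5] sigmatropic shift of hydrogen from a methyl group, cis to the imine carbon and facing the lone pair of nitrogen, to the nitrogen of a 1-azadiene, giving a dienamine.

One swap separates the two structures: the 4-acetylphenyl member has an acetyl group on its aryl ring where the 4-methoxyphenyl member has a methoxy group. Everything else in the drawings is shared, so the bond changes can be told once for both.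

Left-hand side: an azadiene with the aryl ring on N2. The chain runs N2, C1, C4, C6. C9 is one of the two methyl carbons on C6, and H9 is one of the hydrogens on C9.

Right-hand side: a dienamine. N2 carries the aryl ring and the former H9, and C9 has become a methylene end.

Bond bookkeeping, left to right: H9-N2 forms and H9-C9 breaks. C9-C6 rises to a double bond, and so does C4-C1. C6-C4 drops to a single bond, and so does C1-N2.

Now the position of the swapped group, which is easy to mix up. One ring carbon is bonded to N2, and the group sits on the ring carbon opposite that one, on both sides of each reaction. The acetyl group is attached there through its carbonyl carbon, the methoxy group through its oxygen. Of the atoms whose bonds change, N2 is the nearest, and the whole ring lies between it and the group, which puts the group further off on each side.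

The reaction energies compared are electronic ones, from the single level B3LYP-D3(BJ)/def2-SVP; structures are not part of the comparison: reactants and products are the gas-phase ones in both media; right-hand side less left-hand side, taken between the reactant and the product, each at its lowest located minimum: that is either member's reaction energy; two reaction energies within 1.0 kcal/mol of each other are too close to call; otherwise the more negative one is named as the lower.

The 4-acetylphenyl member's reaction energy in the gas phase amounts to 0.7 kcal/mol, the 4-methoxyphenyl member's to 2.7 kcal/mol, so that the 4-acetylphenyl member lies 2.0 kcal/mol lower.

The reaction energies in a conductor-like polarizable continuum model of toluene are 0.0 kcal/mol (the 4-acetylphenyl member) and 2.2 kcal/mol (the 4-methoxyphenyl member); the two differ by 2.2 kcal/mol, with the 4-acetylphenyl member the lower.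

The 4-methoxyphenyl member's reaction energy less the 4-acetylphenyl member's equals the energy of an exchange on paper, in which the 4-methoxyphenyl member's reaction runs forwards and the 4-acetylphenyl member's backwards.

On going from the gas phase to the conductor-like model of toluene the reaction energy of the 4-acetylphenyl member shifts by -0.7 kcal/mol, the one of the 4-methoxyphenyl member by -0.5 kcal/mol; with its sign, the difference is +2.0 kcal/mol before and +2.2 kcal/mol after the change, 0.2 kcal/mol apart.

In this class, where 146 pairs of 120 reactions are counted, the median shift of a reaction energy is 0.4 kcal/mol in size, the median change of a difference 0.5 kcal/mol; eight in ten differences change by 0.9 kcal/mol or less; a lower member is named in the gas phase in 95 pairs; in the conductor-like model of toluene that member stays lower in 87, gives way in none, and the call is too close in 8; this pair is one of the pairs counted for the class.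

For a pair of the class that was not counted, the difference in the conductor-like model of toluene can be put equal to the one in the gas phase, a rule that is off by 0.9 kcal/mol or less eight times out of ten; in 87 of the 95 ranked pairs the lower member stays the same; in this class one reaction energy alone shifts no more than a difference changes: 0.4 kcal/mol against 0.5 kcal/mol in the median; agreement between the two settings is counted; the accuracy of the continuum model is a separate matter.

Held against that rule, this pair's difference changes by 0.2 kcal/mol, within the rule's 0.9 kcal/mol; in the gas phase as in the conductor-like model of toluene, the lower reaction energy belongs to the 4-acetylphenyl member.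

How often such an estimate holds was counted on some computed cases of the class; for further cases it may hold less often.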